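Let us start with what stands on the board. One partner, `C=C[C:3]#[N+:7][O-:6]`, carries a vinyl group on C3, and C3 is triply bonded to N7, which bears the formal positive charge; O6 next to it bears the negative one. The other partner, `[CH2:9]=[C:5](CC)C(=O)OC`, has a double bond between C5 and C9. C5 carries an ethyl group and a methyl ester group, while C9 is a plain methylene end. In the product `C=C[C:3]1=[N:7][O:6][CH2:9][C@@:5]1(CC)C(=O)OC` two new bonds appear: C3-C5 forms and O6-C9 forms. C5-C9 drops to a single bond, and C3-N7 drops to a double bond. The reacting atoms form a ring of five atoms at the saddle point, and C5 becomes a carbon with four carbon neighbours.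

How high is the barrier of this step? And what do we mean when we say "the barrier" of this one saddle point?

We fix a convention for the board: barriers are counted from the separated molecules; unless something else is named they are given in electronic energy, in the gas phase, at ωB97M-V/def2-TZVP//B3LYP-D3(BJ)/def2-SVP. For this step we write down a barrier of 11.9 kcal/mol in electronic energy above the separated molecules at ωB97M-V/def2-TZVP//B3LYP-D3(BJ)/def2-SVP in the gas phase.

Now we walk through the kinds of energy on the same geometries. With the vibrations in, the computed value is a barrier of 12.8 kcal/mol in electronic energy with zero-point energy above the separated molecules at ωB97M-V/def2-TZVP//B3LYP-D3(BJ)/def2-SVP in the gas phase. Next to it we write a barrier of 12.3 kcal/mol in enthalpy above the separated molecules at ωB97M-V/def2-TZVP//B3LYP-D3(BJ)/def2-SVP in the gas phase. Then comes a barrier of 25.9 kcal/mol in free energy (harmonic, 1 atm) above the separated molecules at ωB97M-V/def2-TZVP//B3LYP-D3(BJ)/def2-SVP in the gas phase. What does the handling of the soft vibrations do to this? With them treated otherwise, the saddle point has a barrier of 26.4 kcal/mol in free energy (low modes after Grimme, 1 atm) above the separated molecules at ωB97M-V/def2-TZVP//B3LYP-D3(BJ)/def2-SVP in the gas phase.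

The standard state of a free energy for dissolved species is a fixed reference concentration of one mole per litre for every species, in place of a reference pressure of one atmosphere. On that reference we get a barrier of 24.5 kcal/mol in free energy (low modes after Grimme, 1 M) above the separated molecules at ωB97M-V/def2-TZVP//B3LYP-D3(BJ)/def2-SVP in the gas phase.

What do other levels say on these same geometries? Side by side, the barrier in electronic energy above the separated molecules in the gas phase, always with the saddle point and the minima on both sides as optimised at B3LYP-D3(BJ)/def2-SVP, comes to 7.3 kcal/mol at B3LYP-D3(BJ)/def2-SVP, 12.9 kcal/mol at M06-2X/6-311+G(d,p), 10.9 kcal/mol at M06-2X/6-31G(d), 15.2 kcal/mol at M06-2X/def2-TZVP and 11.9 kcal/mol at ωB97M-V/def2-TZVP. Against the level of the geometries, in electronic energy in the gas phase, the change from B3LYP-D3(BJ)/def2-SVP to M06-2X/6-31G(d)//B3LYP-D3(BJ)/def2-SVP raises the barrier, counted from the separated molecules, by 3.6 kcal/mol. With another basis, in electronic energy in the gas phase, the change from B3LYP-D3(BJ)/def2-SVP to M06-2X/6-311+G(d,p)//B3LYP-D3(BJ)/def2-SVP raises the barrier, counted from the separated molecules, by 5.6 kcal/mol. For the third of this family, in electronic energy in the gas phase, the change from B3LYP-D3(BJ)/def2-SVP to M06-2X/def2-TZVP//B3LYP-D3(BJ)/def2-SVP raises the barrier, counted from the separated molecules, by 7.9 kcal/mol.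

The medium comes at the end. For toluene, going from the gas phase to a conductor-like polarizable continuum model of toluene at B3LYP-D3(BJ)/def2-SVP, in electronic energy, raises the barrier, counted from the separated molecules, by 1.2 kcal/mol, and going from the gas phase to the SMD (solvation model based on density) continuum model of toluene at B3LYP-D3(BJ)/def2-SVP, in electronic energy, raises the barrier, counted from the separated molecules, by 2.0 kcal/mol. For acetonitrile, going from the gas phase to a conductor-like polarizable continuum model of acetonitrile at B3LYP-D3(BJ)/def2-SVP, in electronic energy, raises the barrier, counted from the separated molecules, by 2.2 kcal/mol, and going from the gas phase to the SMD (solvation model based on density) continuum model of acetonitrile at B3LYP-D3(BJ)/def2-SVP, in electronic energy, raises the barrier, counted from the separated molecules, by 2.2 kcal/mol.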